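The ring in which the bonds change holds six atoms, and the reaction as drawn names them: `Br/[CH:1]=[CH:3]/[CH:4]=[CH2:9].CCC(=O)/[CH:8]=[CH:5]/C>>CCC(=O)[C@@H:8]1[C@@H:1](Br)[CH:3]=[CH:4][CH2:9][C@H:5]1C`. As drawn, from left to right, this step is a Diels-Alder reaction. Going round, the ring runs through C1, C3, C4, C9, C5 and C8 and closes back on C1. Two bonds form, C9-C5 and C1-C8. In `[CH2:9]=[CH:4]/[CH:3]=[CH:1]/Br`, C1 carries the bromine atom and C9 is the methylene end. In `C/[CH:5]=[CH:8]/C(=O)CC`, C8 carries the propanoyl group and C5 carries the methyl group. Reading the drawn product, C4-C3 rises to a double bond. C9-C4 drops to a single bond, C3-C1 drops to a single bond, and C5-C8 drops to a single bond. The new six-membered ring therefore bears its three substituents on the neighbouring atoms C1, C8 and C5. The saddle point between these ends is exo, with the propanoyl group as the reference group. It is also s-cis: the oxygen of the carbonyl group on C8 lies on the same side of its bond to C8 as the double bond C5-C8.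

What number belongs to this one saddle point? From which starting point is it counted, how far apart do the possible starting points lie, and how far does the figure move when the level changes on unchanged geometries?

Here the level is ωB97M-V/def2-TZVP//B3LYP-D3(BJ)/def2-SVP in the gas phase, energies are told in electronic energy and a barrier is measured from the separated molecules, save where something else is named. For this saddle point the calculation finds a barrier of 17.1 kcal/mol at ωB97M-V/def2-TZVP//B3LYP-D3(BJ)/def2-SVP in the gas phase, in electronic energy, above the separated molecules. The two partners also form a complex, the minimum at the reactant end of the path, and this minimum is a starting point of its own. Counted from there, the same saddle point has a barrier of 20.7 kcal/mol at ωB97M-V/def2-TZVP//B3LYP-D3(BJ)/def2-SVP in the gas phase, in electronic energy, above the complex of the two partners. For the gap between the two starting points, counted from the complex of the two partners the barrier in electronic energy at B3LYP-D3(BJ)/def2-SVP in the gas phase is 5.7 kcal/mol higher than counted from the separated molecules. The depth of the complex is no sharp number here: in a double-zeta basis close partners borrow each other's basis functions, and that lowers both the complex and the transition state by a few kcal/mol against the separated molecules.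

The next variable is the method applied to structures that stay fixed. On the geometries optimised at B3LYP-D3(BJ)/def2-SVP, the saddle point's and those of the minima on both sides, the barrier in electronic energy above the separated molecules in the gas phase comes to 10.0 kcal/mol at B3LYP-D3(BJ)/def2-SVP, 14.1 kcal/mol at B3LYP-D3(BJ)/def2-TZVP, 8.3 kcal/mol at PBE0-D3(BJ)/def2-SVP, 18.1 kcal/mol at ωB97X-D/def2-TZVP and 17.1 kcal/mol at ωB97M-V/def2-TZVP. Each of the other levels can also be set against the level of the geometries themselves. Within one functional, with B3LYP-D3(BJ)/def2-SVP as the reference, B3LYP-D3(BJ)/def2-TZVP//B3LYP-D3(BJ)/def2-SVP gives a barrier, counted from the separated molecules, that is 4.1 kcal/mol higher, in electronic energy in the gas phase. Within one basis set, with B3LYP-D3(BJ)/def2-SVP as the reference, PBE0-D3(BJ)/def2-SVP//B3LYP-D3(BJ)/def2-SVP gives a barrier, counted from the separated molecules, that is 1.7 kcal/mol lower, in electronic energy in the gas phase. Across both, with B3LYP-D3(BJ)/def2-SVP as the reference, ωB97X-D/def2-TZVP//B3LYP-D3(BJ)/def2-SVP gives a barrier, counted from the separated molecules, that is 8.1 kcal/mol higher, in electronic energy in the gas phase.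

Where does the step lead? The step shows a reaction energy of -32.5 kcal/mol at B3LYP-D3(BJ)/def2-SVP in the gas phase, in electronic energy, between the minima at the two ends of the path. The path has a reaction energy of -37.1 kcal/mol at ωB97M-V/def2-TZVP//B3LYP-D3(BJ)/def2-SVP in the gas phase, in electronic energy, between the minima at the two ends of the path.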